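How does this ketene, with a ketone right beside it, take up acetylene?

Start with what is drawn: `c1ccc([C:10]([CH:6]=[C:7]=[O:8])=[O:4])cc1.[CH:9]#[CH:1]>>c1ccc(-[c:10]2[cH:6][c:7](=[O:8])[cH:1][cH:9][o:4]2)cc1`. The phenyl ring sits on C10, which also carries the ketone oxygen O4. Next to C10 stands C6 with its one hydrogen, and C6 is joined to C7, the central ketene carbon that bears O8. In the other partner, C1 and C9 are the two carbons of acetylene, linked by a triple bond and carrying one hydrogen each. Two bonds must form: O4-C9 and C7-C1. The drawn product holds a six-membered ring with one oxygen in it. As drawn, from left to right, this step is a [4+2] cycloaddition of an alpha-oxoketene with an alkyne to a 4H-pyran-4-one.

What could one foresee from the structures alone? The forecaster reasoned that C7 would be strongly electrophilic at the centre of a cumulated system flanked by a carbonyl group. It expected the alkyne pi bond to attack C7, so C7-C1 would change before O4-C9 along the path. The forecaster pictured one continuous event through one saddle point, a path in a single stage. It judged that the transition state would be central, roughly midway between reactant and product. The forecaster also reasoned that the stiff triple bond would have to bend and that the ketene would have to bend at C7. It judged that the electrophilic C7 would keep the barrier below that of ordinary all-carbon cycloadditions.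

Now let us walk along the path. Unless something else is named, an energy here is an electronic energy at B3LYP-D3(BJ)/def2-SVP in the gas phase, and a barrier is counted from the complex of the two partners. The charges are IAO charges and the bond orders are of Wiberg's kind, in the IAO basis.

The bonds to watch are O4-C9 and C7-C1: 26% into the stretch of the path in which the bonds change, the electronic energy at B3LYP-D3(BJ)/def2-SVP in the gas phase stands at 19.8 kcal/mol above the complex of the two partners; O4-C9 is 2.22 Å long (bond order 0.15), C7-C1 is 2.16 Å long (0.25).

Where does the transition state lie? The transition state lies at 32% of the stretch of the path in which the bonds change. The blind forecast that the transition state would be central does not hold: the two forming bonds have made 24% of their change in bond order at the transition state, on average: by that measure (under 40% early, over 60% late) it is early; where it lies on the way, in per cent of the stretch, is another measure.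

How high is the transition state? The calculation arrives at a barrier in electronic energy above the complex of the two partners at ωB97M-V/def2-TZVP//B3LYP-D3(BJ)/def2-SVP in the gas phase that comes to 26.1 kcal/mol. Beside it stands a barrier in electronic energy above the complex of the two partners at B3LYP-D3(BJ)/def2-SVP in the gas phase that comes to 20.3 kcal/mol. The blind forecast of 28.0 kcal/mol for the barrier in electronic energy above the complex of the two partners at B3LYP-D3(BJ)/def2-SVP in the gas phase came out 7.7 kcal/mol too high.

Do C7-C1 and O4-C9 change together or one after the other? C7-C1 reaches half of its change at 45% of the stretch of the path in which the bonds change; O4-C9 reaches half of its change at 57% of that stretch. The blind forecast that C7-C1 would change before O4-C9 along the path has the numbers leaning in its favour: they put C7-C1 ahead, though not by enough on every measure for a firm call.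

Return now to O4-C9 and C7-C1: 75% into the stretch of the path in which the bonds change, the electronic energy at B3LYP-D3(BJ)/def2-SVP in the gas phase stands at 14.3 kcal/mol below the complex of the two partners; O4-C9 is 1.77 Å long (bond order 0.79), C7-C1 is 1.62 Å long (0.90).

At 75% of that stretch the path is not yet at its end: the energy there lies 44.6 kcal/mol above the minimum at the product end of the path. The whole step has a -58.9 kcal/mol reaction energy in electronic energy between the minima at the two ends of the path at B3LYP-D3(BJ)/def2-SVP in the gas phase.

And how many stages does the path have? The blind forecast that the path would run in one stage holds: the path has a single stage.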